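`CCC[CH2:4][OH:1].CC(=O)OC[CH:3]=[O:7]`

Trust the drawing and nothing more. C4 carries a propyl chain, the hydroxyl oxygen O1 and the hydrogen H4, and H1 sits on O1. C3 is an aldehyde carbon, double-bonded to O7, and its neighbour is a methylene group joined through an oxygen to an acetyl group. The step as drawn is `CCC[CH2:4][OH:1].CC(=O)OC[CH:3]=[O:7]>>CCC[CH:4]=[O:1].CC(=O)OC[CH2:3][OH:7]`.

The step drawn here, read from left to right, is an uncatalysed transfer of two hydrogens from an alcohol to a carbonyl group.

Compare the two sides atom by atom. H4 leaves C4 for C3, and H1 leaves O1 for O7. H4-C4 and O1-H1 break, while H4-C3 and H1-O7 form. C4-O1 rises to a double bond, and C3-O7 drops to a single bond.

What might one claim from these structures alone? The forecaster reasoned that H1 would pass cheaply from O1 to O7. It reasoned that H4 would have to cross between two carbons and that this crossing would cost the energy. The forecaster expected O1-H1 to change ahead of H4-C4. The forecaster concluded that the path would run in two stages through one transition state. The forecaster reasoned that the two sides should lie close in energy, so the transition state should sit near the middle of the path. The forecaster judged the barrier from the absence of any metal or acid to polarise the carbonyl group.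

Now to the calculation. Unless something else is named, barriers are counted from the complex of the two partners and given in electronic energy, in the gas phase, at B3LYP-D3(BJ)/def2-SVP. By bond order is meant the Wiberg bond order in the IAO basis.

Where do H4 and H1 stand between their old and new partners?

4% of the way along the stretch of the path in which the bonds change, the electronic energy at B3LYP-D3(BJ)/def2-SVP in the gas phase lies 9.8 kcal/mol above the complex of the two partners; H4-C3 measures 1.91 Å (bond order 0.06), H1-O7 measures 1.73 Å (0.08), H4-C4 measures 1.11 Å (0.88), O1-H1 measures 0.98 Å (0.79).

Where along the stretch does the summit lie? The transition state lies at 55% of the stretch of the path in which the bonds change. And what do the four bonds to H4 and H1 measure there? 55% of the way along the stretch of the path in which the bonds change, the electronic energy at B3LYP-D3(BJ)/def2-SVP in the gas phase lies 26.2 kcal/mol above the complex of the two partners; H4-C3 measures 1.32 Å (bond order 0.48), H1-O7 measures 1.25 Å (0.38), H4-C4 measures 1.35 Å (0.45), O1-H1 measures 1.15 Å (0.49).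

How high is that summit, really? At the top of the climb the calculation returns a barrier of 32.2 kcal/mol in electronic energy above the complex of the two partners at ωB97M-V/def2-TZVP//B3LYP-D3(BJ)/def2-SVP in the gas phase. The energies of the path itself place it at a barrier of 26.2 kcal/mol in electronic energy above the complex of the two partners at B3LYP-D3(BJ)/def2-SVP in the gas phase. The blind forecast of 36.0 kcal/mol for the barrier in electronic energy above the complex of the two partners at B3LYP-D3(BJ)/def2-SVP in the gas phase turned out 9.8 kcal/mol too high.

On the placing of that transition state, the blind forecast that the transition state would be central holds: early or late is judged here by the bond orders: on average the four forming and breaking bonds have come 49% of their way at the transition state (early under 40%, late over 60%), which makes it central; the place on the way, in per cent of the stretch, is a second measure.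

Do H4-C4 and O1-H1 really part company along the way? H4-C4 reaches half of its change at 55% of the stretch of the path in which the bonds change, and O1-H1 reaches half of its change at 57% of that stretch. The blind forecast that O1-H1 would change before H4-C4 along the path does not hold: along the path H4-C4 and O1-H1 change together.

And the two bonds on the receiving side, H4-C3 and H1-O7? H4-C3 reaches half of its change at 55% of the stretch of the path in which the bonds change, and H1-O7 reaches half of its change at 57% of that stretch. As for the overall form of the path, the blind forecast that the path would run in two stages does not hold: along the path the bonds change in one stage.

Where have H4 and H1 got to on the far side of the summit? 95% of the way along the stretch of the path in which the bonds change, the electronic energy at B3LYP-D3(BJ)/def2-SVP in the gas phase lies 6.8 kcal/mol above the complex of the two partners; H4-C3 measures 1.10 Å (bond order 0.88), H1-O7 measures 0.98 Å (0.75), H4-C4 measures 1.84 Å (0.06), O1-H1 measures 1.60 Å (0.12).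

The path goes on beyond the point at 95% of that stretch: the energy there is still 12.8 kcal/mol above the minimum at the product end of the path. The calculation gives a -6.0 kcal/mol reaction energy in electronic energy between the minima at the two ends of the path at B3LYP-D3(BJ)/def2-SVP in the gas phase. At this level and between these minima, the step runs further downhill than the blind forecast of two sides close in energy suggested.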